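`C[Si](C)(C)[C:7]1=[CH:6][CH2:5][S:1][CH:9]=[CH:8]1`

S1-C5 is the one bond that has to break in `C[Si](C)(C)[C:7]1=[CH:6][CH2:5][S:1][CH:9]=[CH:8]1>>C[Si](C)(C)/[C:7]([CH:6]=[CH2:5])=[CH:8]/[CH:9]=[S:1]`, and the drawing shows no bond that forms. The remaining changes are changes of drawn order: C5-C6, C7-C8 and S1-C9 each rise to a double bond, while C6-C7 and C8-C9 each drop to a single bond. S1 stays bonded to C9 and ends as the thiocarbonyl sulfur, and C5 ends as a terminal methylene carbon, so the six-membered ring of the reactant opens into a chain of six atoms from C5 to S1. The trimethylsilyl group stays on C7 throughout.

As drawn, from left to right, this step is a six-electron ring opening of a 2H-thiopyran, in which the bond from sulfur to the saturated ring carbon breaks, to an open-chain thiocarbonyl compound with a cis middle double bond.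

The saddle point between these two structures and the minima on both sides were optimised at B3LYP-D3(BJ)/def2-SVP in the gas phase, and every other level in this discussion is a single point on those geometries. Three questions stand open. How high does the saddle point lie above the ring? What does the reaction energy come to? And how far do these two numbers differ from one level to the next? The levels are taken one change at a time.

Unless something else is named, barriers are counted from the reactant at its lowest located minimum and given in electronic energy, in the gas phase, at B3LYP-D3(BJ)/def2-SVP.

For the height of the saddle point, the calculation gives a barrier that comes to 25.1 kcal/mol above the reactant at its lowest located minimum, in electronic energy at B3LYP-D3(BJ)/def2-SVP in the gas phase. Between the two ends of the step lies a reaction energy that comes to 16.5 kcal/mol between the reactant and the product, each at its lowest located minimum, in electronic energy at B3LYP-D3(BJ)/def2-SVP in the gas phase.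

The next case concerns the basis set alone, with the dispersion term kept in place. This change leads to a barrier that comes to 25.5 kcal/mol above the reactant at its lowest located minimum, in electronic energy at B3LYP-D3(BJ)/def2-TZVP//B3LYP-D3(BJ)/def2-SVP in the gas phase. Beside it stands a reaction energy that comes to 16.0 kcal/mol between the reactant and the product, each at its lowest located minimum, in electronic energy at B3LYP-D3(BJ)/def2-TZVP//B3LYP-D3(BJ)/def2-SVP in the gas phase. Going from B3LYP-D3(BJ)/def2-SVP to B3LYP-D3(BJ)/def2-TZVP//B3LYP-D3(BJ)/def2-SVP, in electronic energy in the gas phase, moves the barrier, counted from the reactant at its lowest located minimum, by 0.4 kcal/mol: the two values count as about the same.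

Next the dispersion term is removed from the geometry's own level, with its basis set left in place. The calculation then arrives at a barrier that comes to 25.2 kcal/mol above the reactant at its lowest located minimum, in electronic energy at B3LYP/def2-SVP//B3LYP-D3(BJ)/def2-SVP in the gas phase. Alongside comes a reaction energy that comes to 15.1 kcal/mol between the reactant and the product, each at its lowest located minimum, in electronic energy at B3LYP/def2-SVP//B3LYP-D3(BJ)/def2-SVP in the gas phase. At B3LYP-D3(BJ)/def2-SVP, in electronic energy, the D3(BJ) dispersion term moves the barrier, counted from the reactant at its lowest located minimum, by 0.1 kcal/mol: the two values count as about the same.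

A further basis set, again with the dispersion term removed, is the next case. Here the step has a barrier that comes to 24.7 kcal/mol above the reactant at its lowest located minimum, in electronic energy at B3LYP/6-31G(d)//B3LYP-D3(BJ)/def2-SVP in the gas phase. Its counterpart for the two ends is a reaction energy that comes to 13.4 kcal/mol between the reactant and the product, each at its lowest located minimum, in electronic energy at B3LYP/6-31G(d)//B3LYP-D3(BJ)/def2-SVP in the gas phase. Going from B3LYP-D3(BJ)/def2-SVP to B3LYP/6-31G(d)//B3LYP-D3(BJ)/def2-SVP, in electronic energy in the gas phase, moves the barrier, counted from the reactant at its lowest located minimum, by 0.4 kcal/mol: the two values count as about the same.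

The remaining level keeps that basis set and takes a different functional. With it the step has a barrier that comes to 31.1 kcal/mol above the reactant at its lowest located minimum, in electronic energy at M06-2X/6-31G(d)//B3LYP-D3(BJ)/def2-SVP in the gas phase. Its counterpart for the two ends is a reaction energy that comes to 18.8 kcal/mol between the reactant and the product, each at its lowest located minimum, in electronic energy at M06-2X/6-31G(d)//B3LYP-D3(BJ)/def2-SVP in the gas phase. Going from B3LYP-D3(BJ)/def2-SVP to M06-2X/6-31G(d)//B3LYP-D3(BJ)/def2-SVP, in electronic energy in the gas phase, raises the barrier, counted from the reactant at its lowest located minimum, by 6.0 kcal/mol.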